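`[N-:3]=[N+:8]=[O:1].C[C:5](CC#N)=[CH2:9]`

Study notes, nitrous oxide plus an alkene. Five atoms make up the ring in which the bonds change: O1, N8 and N3 from one partner, C5 and C9 from the other. The reaction as drawn: `[N-:3]=[N+:8]=[O:1].C[C:5](CC#N)=[CH2:9]>>C[C@:5]1(CC#N)[N:3]=[N:8][O:1][CH2:9]1`. The step drawn here, read from left to right, is a 1,3-dipolar cycloaddition of nitrous oxide to an alkene.

Reading the left side: N3, N8 and O1 form an open chain, N3 bonded to N8 and N8 bonded to O1, both bonds drawn double, with a formal minus charge on N3 and a formal plus charge on N8. O1 and N3 are the two ends of that chain and N8 stands in the middle, so N8 takes part in no new bond. The alkene has C9 as a bare methylene end, double-bonded to C5. C5 carries a methyl group and a methylene arm that ends in the cyano group. The cyano group is drawn unchanged on both sides.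

Two bonds form: O1-C9 closes one side of the ring, N3-C5 closes the other. The drawn product is a five-membered ring with the atoms in the sequence C5, N3, N8, O1, C9. In it, C9-C5 drops to a single bond, and O1-N8 drops to a single bond as well. N3-N8 is drawn double on both sides. C5 then holds four different neighbours: the methyl group, the arm with the cyano group, N3 and C9. The formal charges of the left side are gone.

Conventions for what comes next: unless something else is named, an energy here is an electronic energy at B3LYP-D3(BJ)/def2-SVP in the gas phase and a barrier is counted from the complex of the two partners. Also, by bond order is meant the Wiberg bond order in the IAO basis, by charge the IAO charge.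

Watch O1-C9 and N3-C5 in the calculation: 3% of the way along the stretch of the path in which the bonds change, the electronic energy at B3LYP-D3(BJ)/def2-SVP in the gas phase lies 15.9 kcal/mol above the complex of the two partners; O1-C9 measures 2.43 Å (bond order 0.06), N3-C5 measures 2.45 Å (0.06).

Where on the stretch does the transition state lie? The transition state lies at 46% of the stretch of the path in which the bonds change.

What do O1-C9 and N3-C5 measure there? 46% of the way along the stretch of the path in which the bonds change, the electronic energy at B3LYP-D3(BJ)/def2-SVP in the gas phase lies 28.6 kcal/mol above the complex of the two partners; O1-C9 measures 2.06 Å (bond order 0.36), N3-C5 measures 2.03 Å (0.41).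

And how high is that saddle point? The climb comes out as a barrier of 28.6 kcal/mol above the complex of the two partners, in electronic energy at B3LYP-D3(BJ)/def2-SVP in the gas phase. Beside it stands a barrier of 32.7 kcal/mol above the complex of the two partners, in electronic energy at ωB97M-V/def2-TZVP//B3LYP-D3(BJ)/def2-SVP in the gas phase.

How far have the two forming bonds come at that point? The two forming bonds have made 41% of their change in bond order at the transition state, on average: by that measure (under 40% early, over 60% late) it is central; where it lies on the way, in per cent of the stretch, is another measure. The path has a single stage.

Then O1-C9 and N3-C5 once again: 96% of the way along the stretch of the path in which the bonds change, the electronic energy at B3LYP-D3(BJ)/def2-SVP in the gas phase lies 3.3 kcal/mol above the complex of the two partners; O1-C9 measures 1.56 Å (bond order 0.86), N3-C5 measures 1.59 Å (0.88).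

From the point at 96% of that stretch the energy has 6.7 kcal/mol yet to fall to the minimum at the product end of the path. The calculation gives a -3.4 kcal/mol reaction energy between the minima at the two ends of the path, in electronic energy at B3LYP-D3(BJ)/def2-SVP in the gas phase.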